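A: Start with the bonds. In `[H]/N=[C:2](\[NH2:6])[CH2:3][C:9](=C)C` the amino nitrogen N6 sits on C2, and C2 is joined through the methylene C3 to the alkene carbon C9. To reach `N=[C:2]=[CH2:3]` and `C=[C:9](C)[NH2:6]`, C9-N6 forms, C3-C9 breaks and C2-N6 breaks.

B: And C3-C2?

A: C3-C2 rises to a double bond, as drawn in the fragment that keeps the imine nitrogen. The amino group ends up on C9, which holds on to its methyl group and its methylene end.

B: Which atoms take part at the saddle point?

A: C2, C3, C9 and N6. At the transition state the reacting atoms form a ring of four atoms.

B: Then the questions. How high is the barrier for this exchange? What does the reaction energy come to? And how does each number look when other levels are applied as single points on the same optimised structures?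

A: The convention comes before any energy: the level is B3LYP-D3(BJ)/def2-SVP in the gas phase and the energies are given in electronic energy, unless something else is named; a barrier is counted from the minimum at the reactant end of the path.

B: Go on with the barrier at all three levels.

A: In the calculation, keeping the structures of the saddle point and of the minima on both sides as B3LYP-D3(BJ)/def2-SVP gave them, the barrier in electronic energy above the minimum at the reactant end of the path in the gas phase is 93.6 kcal/mol at B3LYP-D3(BJ)/def2-SVP, 93.6 kcal/mol at M06-2X/def2-TZVP and 93.6 kcal/mol at ωB97M-V/def2-TZVP.

B: What is the shift for the two single-point levels, one at a time?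

A: For the one named next to the geometry's own level, in electronic energy in the gas phase, the change from B3LYP-D3(BJ)/def2-SVP to M06-2X/def2-TZVP//B3LYP-D3(BJ)/def2-SVP moves the barrier, counted from the minimum at the reactant end of the path, by 0.1 kcal/mol, which counts as about the same.

B: And for the remaining level?

A: There, in electronic energy in the gas phase, the change from B3LYP-D3(BJ)/def2-SVP to ωB97M-V/def2-TZVP//B3LYP-D3(BJ)/def2-SVP moves the barrier, counted from the minimum at the reactant end of the path, by 0.1 kcal/mol, which counts as about the same.

B: Now the two ends of the path. What separates the amidine from the pair of fragments at the level of the geometry?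

A: The optimised minima give a 35.5 kcal/mol reaction energy in electronic energy between the minima at the two ends of the path at B3LYP-D3(BJ)/def2-SVP in the gas phase.

B: The single points, in the same order?

A: The computed value is a 34.1 kcal/mol reaction energy in electronic energy between the minima at the two ends of the path at M06-2X/def2-TZVP//B3LYP-D3(BJ)/def2-SVP in the gas phase.

B: And the other one?

A: That calculation yields a 35.3 kcal/mol reaction energy in electronic energy between the minima at the two ends of the path at ωB97M-V/def2-TZVP//B3LYP-D3(BJ)/def2-SVP in the gas phase.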